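Look at the two molecules before you think about any energy. The first, `C=C[C:4]#[N+:9][O-:8]`, is a nitrile oxide: C4 carries a vinyl group and is triply bonded to N9, which bears the formal positive charge, and O8 at the end bears the negative one. The second, `C/[CH:5]=[CH:2]/C=O`, is an alkene with a methyl group on C5 and a formyl group on C2, the two groups trans to each other. What has to happen to reach `C=C[C:4]1=[N:9][O:8][C@@H:5](C)[C@@H:2]1C=O`? C4-C2 forms and O8-C5 forms. The reacting atoms make a ring of five at the transition state, where the formyl group is turned s-trans to the reacting C2-C5 double bond. In the drawn product C4-N9 drops to a double bond and C2-C5 drops to a single bond.

How high would you place the climb from the structures alone? The forecaster reasoned that the formyl group should make the alkene a readier partner than a plain one. It thought that the vinyl group on the dipole would help the developing carbon-carbon bond a little. The barrier was therefore expected in the usual range for additions of this kind, somewhat lowered. For the reaction energy the forecaster argued that two pi bonds would be exchanged for two sigma bonds, so the step should release much energy. It reasoned that the lost conjugation of alkene and formyl group would temper that release.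

Now you need a convention: unless something else is named, an energy here is an electronic energy at ωB97M-V/def2-TZVP on geometries from B3LYP-D3(BJ)/def2-SVP in the gas phase, and a barrier is counted from the separated molecules. For this saddle point the calculation finds a barrier of 10.7 kcal/mol in electronic energy above the separated molecules at ωB97M-V/def2-TZVP//B3LYP-D3(BJ)/def2-SVP in the gas phase. On the height of the climb: the blind forecast of 12.0 kcal/mol for the barrier in electronic energy above the separated molecules at ωB97M-V/def2-TZVP//B3LYP-D3(BJ)/def2-SVP in the gas phase lies 1.3 kcal/mol over the calculated value and counts as a hit. The product side comes out with a -46.7 kcal/mol reaction energy in electronic energy between the separate, relaxed molecules of the two sides at ωB97M-V/def2-TZVP//B3LYP-D3(BJ)/def2-SVP in the gas phase. The blind forecast of -45.0 kcal/mol for the reaction energy in electronic energy between the separate, relaxed molecules of the two sides at ωB97M-V/def2-TZVP//B3LYP-D3(BJ)/def2-SVP in the gas phase lies 1.7 kcal/mol over the calculated value and counts as a hit.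

Is that one barrier the only honest number for this saddle point? It is one of several, and you can walk from kind to kind. With vibrations at their ground level, going from electronic energy to electronic energy with zero-point energy at B3LYP-D3(BJ)/def2-SVP in the gas phase raises the barrier, counted from the separated molecules, by 1.1 kcal/mol. Next, going from electronic energy to enthalpy at B3LYP-D3(BJ)/def2-SVP in the gas phase moves the barrier, counted from the separated molecules, by 0.4 kcal/mol, which counts as about the same. Then comes the step you will notice: going from electronic energy to free energy (harmonic, 1 atm) at B3LYP-D3(BJ)/def2-SVP in the gas phase raises the barrier, counted from the separated molecules, by 13.8 kcal/mol, and the result is a barrier of 24.4 kcal/mol in free energy (harmonic, 1 atm) above the separated molecules at ωB97M-V/def2-TZVP//B3LYP-D3(BJ)/def2-SVP in the gas phase. Change only the standard state and you obtain a barrier of 22.6 kcal/mol in free energy (harmonic, 1 M) above the separated molecules at ωB97M-V/def2-TZVP//B3LYP-D3(BJ)/def2-SVP in the gas phase.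

What is the treatment of low modes after Grimme? Each vibration's entropy is placed between that of a harmonic oscillator and that of a free rotor, closer to the rotor the softer the vibration is, while zero-point energy and enthalpy stay harmonic. Treated this way, the same saddle point has a barrier of 24.8 kcal/mol in free energy (low modes after Grimme, 1 atm) above the separated molecules at ωB97M-V/def2-TZVP//B3LYP-D3(BJ)/def2-SVP in the gas phase. With the other standard state it has a barrier of 22.9 kcal/mol in free energy (low modes after Grimme, 1 M) above the separated molecules at ωB97M-V/def2-TZVP//B3LYP-D3(BJ)/def2-SVP in the gas phase.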